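Which bonds change between the labelled atoms of `CC(=O)OC[CH2:7][C:2](=[O:6])[N-:8][N+:9](C)(C)C>>CC(=O)OC[CH2:7][N:8]=[C:2]=[O:6].C[N:9](C)C`, and what barrier does this step have in two kinds of calculation? C2 is a carbonyl carbon joined to O6, to N8 and to the methylene carbon C7. C7 carries a second methylene group, whose oxygen belongs to an acetate ester. N8 has two neighbours, C2 and N9, and bears the formal negative charge. N9 bears the formal positive charge and three methyl groups. The step drawn here, read from left to right, is a Curtius-type rearrangement of an N-acyl aminimide, the carbon group passing from the acyl carbon to nitrogen as the tertiary amine leaves. In this step the C7-C2 bond breaks, the N8-N9 bond breaks and the C7-N8 bond forms. The C2-N8 bond rises to a double bond. In `CC(=O)OC[CH2:7][N:8]=[C:2]=[O:6]` the new C7-N8 bond joins the chain to an isocyanate group, C2 has N8 and O6 as its two neighbours, and N8 bears no formal charge. N9 is the neutral nitrogen of trimethylamine, `CN(C)C`. Geometries from B3LYP-D3(BJ)/def2-SVP; on them electronic energies in the gas phase, barriers from the reactant at its lowest located minimum. -0.8 kcal/mol: by so much this step's barrier moves from M06-2X/def2-TZVP, 41.0 kcal/mol, to ωB97M-V/def2-TZVP, 40.2 kcal/mol. Computed alike, 33 steps of its class show a median move of -0.7 kcal/mol; between -0.8 kcal/mol and -0.3 kcal/mol fall eight of ten moves: this step lies at the lower edge of that span. For a next step computed alike expect the barrier at ωB97M-V/def2-TZVP within 0.4 kcal/mol of its barrier at M06-2X/def2-TZVP plus the class's median: the sum lay that near in eight of ten or more of the steps counted. Before anything is added, this step's two barriers stand 0.8 kcal/mol apart; the median puts the sum at 40.3 kcal/mol, a distance of 0.1 kcal/mol: within the allowance. This step is one of the 33 steps counted.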